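Question: for the step `C/[C:3](C1OCCO1)=[S+:6]\[O-:2].O=C[CH:9]=[CH2:8]>>C[C@@:3]1(C2OCCO2)[S:6][O:2][CH2:8][C@@H:9]1C=O`, what barrier and what reaction energy does each level of theory give, and how far does each level stand from the level of the optimisation?

Answer: C3-C9 and O2-C8 are the two new bonds to be made. C3-S6 drops to a single bond, and C9-C8 drops to a single bond. C3 carries the methyl group and the ring with two oxygens, and C9 carries the aldehyde group. In the drawn product C3, S6, O2, C8 and C9 close a ring of five atoms. As drawn, from left to right, this step is a 1,3-dipolar cycloaddition of a sulfine (a thiocarbonyl oxide) to an alkene.

At the saddle point the reacting atoms form a ring of five atoms, with the endo shape and with the aldehyde's carbonyl group s-trans to the reacting C9-C8 double bond. The saddle point and the minima on both sides were optimised at B3LYP-D3(BJ)/def2-SVP, and every other level here is a single point on those structures. Three questions stay open. How high is the barrier at each level? What reaction energy belongs to each? How large is each shift against the level of the optimisation?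

Unless something else is named, an energy here is an electronic energy at B3LYP-D3(BJ)/def2-SVP in the gas phase, and a barrier is counted from the separated molecules. For the climb from the two reactants to the saddle point, the optimisation's own level returns a barrier of 7.9 kcal/mol in electronic energy above the separated molecules at B3LYP-D3(BJ)/def2-SVP in the gas phase. Three single points then stand on those structures. The first of them yields a barrier of 18.1 kcal/mol in electronic energy above the separated molecules at B3LYP/6-31G(d)//B3LYP-D3(BJ)/def2-SVP in the gas phase. The second comes to a barrier of 8.4 kcal/mol in electronic energy above the separated molecules at B3LYP-D3(BJ)/6-31G(d)//B3LYP-D3(BJ)/def2-SVP in the gas phase. The third gives a barrier of 19.2 kcal/mol in electronic energy above the separated molecules at M06-2X/def2-TZVP//B3LYP-D3(BJ)/def2-SVP in the gas phase.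

Now the whole step, from the separated reactants to the ring product, with the levels in the same order. The optimisation's own level returns a -39.6 kcal/mol reaction energy in electronic energy between the separate, relaxed molecules of the two sides at B3LYP-D3(BJ)/def2-SVP in the gas phase. The first single point yields a -27.7 kcal/mol reaction energy in electronic energy between the separate, relaxed molecules of the two sides at B3LYP/6-31G(d)//B3LYP-D3(BJ)/def2-SVP in the gas phase. The second comes to a -37.2 kcal/mol reaction energy in electronic energy between the separate, relaxed molecules of the two sides at B3LYP-D3(BJ)/6-31G(d)//B3LYP-D3(BJ)/def2-SVP in the gas phase. The third gives a -31.7 kcal/mol reaction energy in electronic energy between the separate, relaxed molecules of the two sides at M06-2X/def2-TZVP//B3LYP-D3(BJ)/def2-SVP in the gas phase.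

What remains are the shifts of the barrier, in the same order. For the first single point, set against B3LYP-D3(BJ)/def2-SVP, B3LYP/6-31G(d)//B3LYP-D3(BJ)/def2-SVP raises the barrier, counted from the separated molecules, by 10.2 kcal/mol, both in electronic energy in the gas phase. For the second, set against B3LYP-D3(BJ)/def2-SVP, B3LYP-D3(BJ)/6-31G(d)//B3LYP-D3(BJ)/def2-SVP moves the barrier, counted from the separated molecules, by 0.5 kcal/mol, which counts as about the same, both in electronic energy in the gas phase. For the third, set against B3LYP-D3(BJ)/def2-SVP, M06-2X/def2-TZVP//B3LYP-D3(BJ)/def2-SVP raises the barrier, counted from the separated molecules, by 11.4 kcal/mol, both in electronic energy in the gas phase.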